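Look at what sits on the reacting atoms in these two reactions: `Br/[CH:7]=[CH:2]/[CH:8]=[CH2:6].Fc1cccc(C[CH:5]=[O:1])c1>>Fc1cccc(C[C@@H:5]2[CH2:6][CH:8]=[CH:2][C@H:7](Br)[O:1]2)c1` and `Br/[CH:7]=[CH:2]/[CH:8]=[CH2:6].FC[CH:5]=[O:1]>>FC[C@@H:5]1[CH2:6][CH:8]=[CH:2][C@H:7](Br)[O:1]1`. Each has a diene and an aldehyde. At one end of the diene, C7 carries the bromine; at the other end, C6 carries two hydrogens. The aldehyde brings O1 and C5, and C5 carries one hydrogen and a methylene group. What must happen? C6-C5 forms and C7-O1 forms. C5-O1, C7-C2 and C8-C6 drop to single bonds, C8-C2 rises to a double bond, and you can count the ring that closes: C5, C6, C8, C2, C7 and O1, six atoms.

Where do the two reactions differ? On that methylene group. In the 3-fluorophenyl member it bears a 3-fluorophenyl ring; in the fluoro member it bears a fluorine atom. The methylene carbon forms no new bond itself. It stands next to C5, an atom that gains a bond, and the swapped group hangs on it.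

You have three open questions. Does the swap touch the barrier? At the transition state, which of the two new bonds has come further, and does the swap bear on that? And where does each reaction end?

Take the barrier. Unless something else is named, an energy here is an electronic energy at ωB97M-V/def2-TZVP on geometries from B3LYP-D3(BJ)/def2-SVP in the gas phase and a barrier is counted from the separated molecules. How high is it? The calculation arrives at a 22.8 kcal/mol barrier in electronic energy above the separated molecules at ωB97M-V/def2-TZVP//B3LYP-D3(BJ)/def2-SVP in the gas phase for the 3-fluorophenyl member. Beside it stands a 21.8 kcal/mol barrier in electronic energy above the separated molecules at ωB97M-V/def2-TZVP//B3LYP-D3(BJ)/def2-SVP in the gas phase for the fluoro member. The barrier in electronic energy above the separated molecules at ωB97M-V/def2-TZVP//B3LYP-D3(BJ)/def2-SVP in the gas phase of the fluoro member lies 1.1 kcal/mol below that of the 3-fluorophenyl member.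

Now look inside each transition state, where the reacting atoms form a ring of six atoms, endo in both members. C5 is the atom beside the swapped group, and C6-C5 is the bond it makes. The other new bond, C7-O1, lies at the end of the diene that carries the bromine. To judge how far each has come, you need a yardstick: the bond orders are of Wiberg's kind, in the IAO basis, at B3LYP-D3(BJ)/def2-SVP. Which bond has come further in each member? C6-C5 is further along than C7-O1 at the transition state of the 3-fluorophenyl member. At the transition state of the fluoro member, C6-C5 is further along than C7-O1. And between the members, bond by bond? The two members are about the same in the C6-C5 distance, the C7-O1 distance, the share of its change in bond order that C6-C5 has made and the share of its change in bond order that C7-O1 has made, all at the transition state. Where on the path do these transition states stand? The transition state is early in both members.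

The last question concerns the end of the path. Each product is a six-membered ring with the bromine on C7 and the side chain on C5. In the calculation, the reaction energy in electronic energy between the separate, relaxed molecules of the two sides at ωB97M-V/def2-TZVP//B3LYP-D3(BJ)/def2-SVP in the gas phase for the 3-fluorophenyl member, -31.9 kcal/mol, is higher than that for the fluoro member, -33.4 kcal/mol.

Now return to the barriers, with the method that gave the geometries. Here the barrier in electronic energy above the separated molecules at B3LYP-D3(BJ)/def2-SVP in the gas phase for the 3-fluorophenyl member, 16.2 kcal/mol, and that for the fluoro member, 16.2 kcal/mol, are about the same.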